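`O=C[C:2]#[N+:4][S-:9].C[C:1]1=[CH:7]CCCC1=O`

The bonds at stake, named by their labels, are C2-C1, S9-C7, C2-N4 and C1-C7, in this reaction: `O=C[C:2]#[N+:4][S-:9].C[C:1]1=[CH:7]CCCC1=O>>C[C@@:1]12C(=O)CCC[C@@H:7]1[S:9][N:4]=[C:2]2C=O`. The step drawn here, read from left to right, is a 1,3-dipolar cycloaddition of a nitrile sulfide to an alkene.

Which molecule is which? The nitrile sulfide is `O=C[C:2]#[N+:4][S-:9]`, an open chain: a formyl group stands on C2, C2 is triply bonded to N4, and N4 is bonded to S9, with a formal positive charge on N4 and a formal negative charge on S9. The alkene is `C[C:1]1=[CH:7]CCCC1=O`, a six-membered ring ketone whose ring double bond runs between C1 and C7.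

What sits at the reacting atoms of the alkene? C1 carries a methyl group and the carbonyl carbon of the ring. C7 carries one hydrogen and a ring methylene group. The two ends of the double bond are therefore unlike as drawn.

Which bonds change, and how? Two bonds form and none breaks. C2-C1 forms between the carbon of the nitrile sulfide and the methyl-bearing end of the alkene. S9-C7 forms between the sulfur and the hydrogen-bearing end. C2-N4 drops to a double bond, and C1-C7 drops to a single bond.

What is new in the product? `C[C@@:1]12C(=O)CCC[C@@H:7]1[S:9][N:4]=[C:2]2C=O` holds a five-membered ring of C1, C2, N4, S9 and C7, fused to the six-membered ring along C1-C7. C1 now bears four carbon neighbours, C7 bears sulfur and its hydrogen, and N4 and S9 carry no formal charge.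

On geometries from B3LYP-D3(BJ)/def2-SVP throughout: electronic energies in the gas phase, with barriers from the complex of the two partners. Counted from the separated molecules this step's barrier at B3LYP-D3(BJ)/def2-SVP is 1.4 kcal/mol: the two first bind to a complex 10.7 kcal/mol below them, and it is from that complex that the climb to the saddle point starts; so the barriers here count from it. The depth of the complex is no sharp number here: in a double-zeta basis close partners borrow each other's basis functions, and that lowers both the complex and the transition state by a few kcal/mol against the separated molecules.

At B3LYP-D3(BJ)/def2-SVP this step's barrier is 12.1 kcal/mol, at B3LYP-D3(BJ)/def2-TZVP 12.9 kcal/mol: a move by +0.8 kcal/mol. Of its class 667 steps are computed alike: for them that move has a median of +0.7 kcal/mol, and eight of ten lie between +0.1 kcal/mol and +1.1 kcal/mol: this step lies inside that span. For a next step of this class computed alike: add the class's median to the barrier at B3LYP-D3(BJ)/def2-SVP and allow for 0.6 kcal/mol: in eight of ten or more of these steps the sum lay that near the barrier at B3LYP-D3(BJ)/def2-TZVP. On this step itself 12.1 kcal/mol with the median added gives 12.8 kcal/mol, 0.1 kcal/mol from the 12.9 kcal/mol at B3LYP-D3(BJ)/def2-TZVP: within that allowance; without the median added the miss is 0.8 kcal/mol; this step is itself among the 667 steps counted.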